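Start from the drawing of the step: `[CH2:8]=[N+:9]=[N-:1].c1coc([C:4]#[CH:7])n1>>c1coc([C:4]2=[CH:7][CH2:8][N:9]=[N:1]2)n1`. The forecaster's first thought was that C8 would be the nucleophilic end of the dipole and that it would seek the terminal alkyne carbon C7. As drawn, from left to right, this step is a 1,3-dipolar cycloaddition of a diazo compound to an alkyne. Partner A is `[CH2:8]=[N+:9]=[N-:1]`, which bears N1, C8 and N9, and partner B is `[CH:7]#[C:4]c1ncco1`, which bears C4 and C7.

Now read the drawing with me. C4 carries the oxazole ring and C7 carries a hydrogen. Which bonds must change? C8-C7 and N1-C4 form, C8-N9 drops to a single bond, C7-C4 drops from a triple to a double bond, and a ring of five atoms closes.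

What would you say about the barrier from this alone? The forecaster reasoned that the oxazole ring would pull electron density away from C4. It reasoned that the ring would stabilise negative charge developing at C4 and would lower the barrier. The forecaster guessed a figure for that barrier above the complex of the two partners.

And the two new bonds at the transition state? The forecaster expected C8-C7 to be the shorter and the more advanced. N1-C4 should lag, because the terminal nitrogen would be the less nucleophilic end and C4 would be shielded by the ring. The forecaster guessed a length for each.

How far along should the path be at that point? The forecaster reasoned that a strongly exothermic step with that barrier would have an early transition state, with both forming bonds still long.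

Now you can turn to the calculation, and energy comes first. Unless something else is named, an energy here is an electronic energy at ωB97M-V/def2-TZVP on geometries from B3LYP-D3(BJ)/def2-SVP in the gas phase and a barrier is counted from the complex of the two partners. What lies between the two ends of the path? The step comes with a reaction energy of -57.4 kcal/mol at ωB97M-V/def2-TZVP//B3LYP-D3(BJ)/def2-SVP in the gas phase, in electronic energy, between the minima at the two ends of the path. What does the climb cost each partner, and what comes back? Split the transition state into its parts: the 13.8 kcal/mol of electronic energy to distort partner A, the 7.7 kcal/mol of electronic energy to distort partner B and the electronic interaction energy of -10.8 kcal/mol between them add up to the barrier of 10.7 kcal/mol in electronic energy above the separated molecules at B3LYP-D3(BJ)/def2-SVP in the gas phase. The calculation then arrives at a 16.7 kcal/mol barrier at ωB97M-V/def2-TZVP//B3LYP-D3(BJ)/def2-SVP in the gas phase, in electronic energy, above the complex of the two partners. The blind forecast of 15.0 kcal/mol for the barrier in electronic energy above the complex of the two partners at ωB97M-V/def2-TZVP//B3LYP-D3(BJ)/def2-SVP in the gas phase lies 1.7 kcal/mol under the calculated value and counts as a hit.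

Turn now to the geometry. The saddle point has C8-C7 at 2.15 Å at the transition state. The forecast of 2.20 Å for C8-C7 is 0.05 Å longer than the calculated value and counts as a hit. At the nitrogen end, the optimised structure has N1-C4 at 2.54 Å. The forecast of 2.45 Å for N1-C4 is 0.09 Å shorter than the calculated value and counts as a hit. The product ring has C8-C7 at 1.49 Å at the product end of the path and N1-C4 at 1.44 Å.

How far have the bonds come at the saddle point? The charges are IAO charges and the bond orders are of Wiberg's kind, in the IAO basis, at B3LYP-D3(BJ)/def2-SVP. The two new bonds stand at a bond order of 0.35 for C8-C7 at the transition state and a bond order of 0.18 for N1-C4. Around them you find a bond order of 1.31 for C8-N9, a bond order of 2.51 for C7-C4 and a bond order of 2.34 for N9-N1.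

Where do the frontier orbitals lie? You find the HOMO of partner A at -6.1 eV at B3LYP-D3(BJ)/def2-SVP and the LUMO of partner A at -1.4 eV at B3LYP-D3(BJ)/def2-SVP. Beside them stand the HOMO of partner B at -6.8 eV at B3LYP-D3(BJ)/def2-SVP and the LUMO of partner B at -1.3 eV at B3LYP-D3(BJ)/def2-SVP. Pair them across the partners: the gap from the HOMO of partner A to the LUMO of partner B at B3LYP-D3(BJ)/def2-SVP, 4.8 eV, is smaller than the gap from the HOMO of partner B to the LUMO of partner A at B3LYP-D3(BJ)/def2-SVP, 5.4 eV. How much charge has crossed? Partner A has given up 0.16 e of charge at the transition state, and partner B has taken up 0.16 e of charge at the transition state.

And in terms of progress? C8-C7 has made 33% of its change in bond order at the transition state, and N1-C4 has made 16% of its change in bond order. The two forming bonds have made 25% of their change in bond order on average. The blind forecast that the transition state would be early holds: the transition state is early.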